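The ring of atoms in which the bonds change can be read from the labels of `CS[C:8](=[S:9])[O:2][C:7]1([CH3:3])CCCC1>>CS[C:8]([SH:9])=[O:2].C1CC[C:7](=[CH2:3])C1`: at the saddle point H3, C3, C7, O2, C8 and S9 form a ring of six. The step drawn here, read from left to right, is a Chugaev elimination. The reactant is a single molecule with two parts joined through O2. One part is a carbocycle: C7 is a member of a ring of five carbons, and the other four ring members are methylene groups. C7 carries no hydrogen; its four bonds go to two of those methylene groups, to the methyl carbon C3 and to O2. C3 bears three hydrogens, and H3 is one of them. In the other part, C8 bears O2 by a single bond, S9 by a double bond, and a second sulfur atom that carries a methyl group. This methylthio group stays on C8 throughout the step. In the reactant, S9 and H3 share no bond. H3-C3 breaks and C7-O2 breaks, and these two breaks separate the reactant into two molecules. One is the hydrocarbon `[CH2:3]=[C:7]1CCCC1`, methylenecyclopentane, in which C3-C7 rises to a double bond; C3 now bears two hydrogens, and C7 bears the methylene end and its two ring neighbours. The other is `CS[C:8](=[O:2])[SH:9]`, in which O2-C8 rises to a double bond, C8-S9 drops to a single bond and the new H3-S9 bond forms. C8 now bears a carbonyl oxygen, a thiol sulfur and the methylthio group.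
Counted from the reactant at its lowest located minimum; in this class one molecule passes through the saddle point; all at B3LYP-D3(BJ)/def2-SVP in the gas phase, the geometries and harmonic frequencies too. Vibrations keep half a quantum each even at absolute zero: the zero-point energy; its change on the way to the saddle point goes into the barrier. A correction of -3.7 kcal/mol leads from 28.7 kcal/mol in electronic energy to 25.0 kcal/mol with zero-point energy. Over 109 counted reactions of the class: a median of -4.5 kcal/mol, -5.2 kcal/mol to -3.6 kcal/mol for four in five. What to try on a further reaction of the class: take off 4.5 kcal/mol, allow a margin of 0.9 kcal/mol; at least four cases in five stayed inside that. Here: 24.2 kcal/mol with the median correction, 25.0 kcal/mol by the calculation: 0.8 kcal/mol apart, inside the margin.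

How often such an estimate holds was counted on some computed cases of the class; for further cases it may hold less often.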